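`CN(C)C(=O)[C@:8]1(C)[CH2:4][O:1][C:7]1=O`

The bonds to be broken are C8-C4 and O1-C7, as drawn in `CN(C)C(=O)[C@:8]1(C)[CH2:4][O:1][C:7]1=O>>CN(C)C(=O)[C:8](C)=[C:7]=O.[CH2:4]=[O:1]`. The step drawn here, read from left to right, is a [2+2] cycloreversion of a beta-lactone to a ketene and a carbonyl compound. The reactant `CN(C)C(=O)[C@:8]1(C)[CH2:4][O:1][C:7]1=O` is the beta-lactone, its ring drawn with four atoms, three carbons and one oxygen. Within that ring, O1 is bonded to the methylene carbon C4 on one side and to the carbonyl carbon C7 on the other, and C8 lies between C4 and C7. C7 carries the exocyclic carbonyl oxygen. C8 carries a methyl group and the carbonyl carbon of a dimethylamide group, and it is drawn as a stereocentre. The product side holds two separate molecules. C8-C4 and O1-C7 are the two connections between the fragments. C8-C7 rises to a double bond in the ketene `CN(C)C(=O)[C:8](C)=[C:7]=O`, where C7 also keeps its double bond to oxygen and has no further substituent. C4-O1 rises to a double bond in the carbonyl compound `[CH2:4]=[O:1]`, which is formaldehyde, with its two hydrogens on C4. In the ketene, C8 has three neighbours and is drawn with no stereocentre. The geometries come from B3LYP-D3(BJ)/def2-SVP and stay the same at both levels; the comparison is of electronic energies in the gas phase; reaction energies are differences between the separate, relaxed molecules of the two sides. The reaction energy of this step is 35.0 kcal/mol at M06-2X/def2-TZVP, 36.7 kcal/mol at ωB97M-V/def2-TZVP; the shift is +1.7 kcal/mol. In this class, with 167 steps counted, the median shift is +1.6 kcal/mol, with eight of ten between +1.0 kcal/mol and +2.1 kcal/mol; this step, one of those counted, lies inside that span. On a further step of the class, add 1.6 kcal/mol to its reaction energy at M06-2X/def2-TZVP to estimate the one at ωB97M-V/def2-TZVP, give or take 0.6 kcal/mol (how far that span reaches from its median); it is the shift's spread that the margin measures: how near either level comes to the true value is another matter. Worked on this step, 35.0 kcal/mol plus 1.6 kcal/mol makes 36.6 kcal/mol; the calculation at ωB97M-V/def2-TZVP has 36.7 kcal/mol; the two values lie 0.1 kcal/mol apart, inside the margin.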